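Start with what is drawn. The 2-pyridyl starting material `CO[C:9]([O:3][C@@H:8](c1ccccn1)[CH:4]=[CH2:6])=[CH2:5]` has three things on C8: the 2-pyridyl ring, O3 and a vinyl group made of C4 and C6. O3 leads on to C9, which carries a methoxy group and the methylene end C5. The partner `CO[C:9]([O:3][C@@H:8](c1c(F)c(F)c(F)c(F)c1F)[CH:4]=[CH2:6])=[CH2:5]` is the same molecule with a pentafluorophenyl ring on C8. For the 2-pyridyl member the reaction is `CO[C:9]([O:3][C@@H:8](c1ccccn1)[CH:4]=[CH2:6])=[CH2:5]>>CO[C:9](=[O:3])[CH2:5][CH2:6]/[CH:4]=[CH:8]/c1ccccn1`, and the pentafluorophenyl member goes the same way. C5-C6 forms and O3-C8 breaks. C9-O3 rises to a double bond, and so does C8-C4, while C5-C9 and C4-C6 each drop to a single bond. The reacting atoms make a ring of six atoms at a boat transition state. The one change between the two molecules sits on C8, a reacting atom. C8 is the carbon that loses its oxygen.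

The forecaster pictured positive charge building up on C8 at the transition state. It reasoned that a ring able to conjugate with the forming C4-C8 double bond should help that carbon, while a ring that pulls electrons away should hurt it. The forecaster thought the 2-pyridyl ring could lie flat with that double bond and share out the charge. The pentafluorophenyl ring would pull hard through its five fluorines, and the two fluorines nearest C8 would twist it and repel O3. The forecaster expected the 2-pyridyl member to have the lower barrier and guessed a size for the gap.

The level is ωB97M-V/def2-TZVP//B3LYP-D3(BJ)/def2-SVP in the gas phase, the energies are given in electronic energy and a barrier is counted from the reactant at its lowest located minimum, unless something else is named. Concerning the order of the pair, the blind forecast that the 2-pyridyl member would have the lower barrier holds: the barrier in electronic energy above the reactant at its lowest located minimum at ωB97M-V/def2-TZVP//B3LYP-D3(BJ)/def2-SVP in the gas phase for the 2-pyridyl member, 24.7 kcal/mol, is lower than that for the pentafluorophenyl member, 25.8 kcal/mol. The blind forecast of 2.0 kcal/mol for the gap by which the 2-pyridyl member would lie below the other, both barriers taken in electronic energy above the reactant at its lowest located minimum at ωB97M-V/def2-TZVP//B3LYP-D3(BJ)/def2-SVP in the gas phase, came out 0.9 kcal/mol too large, which counts as a hit. In plain figures, the barrier in electronic energy above the reactant at its lowest located minimum at ωB97M-V/def2-TZVP//B3LYP-D3(BJ)/def2-SVP in the gas phase of the pentafluorophenyl member lies 1.1 kcal/mol above that of the 2-pyridyl member.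

Now to the transition states themselves. The change sits on C8, and the bond to look at is O3-C8, then C5-C6 at the other end of the ring. Charges are IAO charges and bond orders are Wiberg bond orders in the IAO basis, at B3LYP-D3(BJ)/def2-SVP. The two members are about the same in the share of its change in bond order that C5-C6 has made, the share of its change in bond order that O3-C8 has made, the charge on C5, the charge on O3, the charge on C8 and the charge on C6, all at the transition state. Each member's two bonds can also be set against each other. At the transition state of the 2-pyridyl member, O3-C8 is further along than C5-C6. Turning to the other ring, at the transition state of the pentafluorophenyl member, C5-C6 is less advanced than O3-C8. As for the place on the path, the transition state is early in both members. At the end of the step, the reaction energy in electronic energy between the reactant and the product, each at its lowest located minimum at ωB97M-V/def2-TZVP//B3LYP-D3(BJ)/def2-SVP in the gas phase for the 2-pyridyl member, -38.5 kcal/mol, and that for the pentafluorophenyl member, -38.5 kcal/mol, are about the same. For a last comparison of the two barriers, the barrier in electronic energy above the reactant at its lowest located minimum at B3LYP-D3(BJ)/def2-SVP in the gas phase for the 2-pyridyl member, 17.4 kcal/mol, is lower than that for the pentafluorophenyl member, 18.7 kcal/mol.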